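I start with what the forecaster could see and what it could not. It had the structures, the bonds that change and the question. It had no number from the calculation.

I write the reaction down: `[CH2:7]=[S+:2][O-:1].C/[CH:4]=[CH:8]\c1cccc(C#N)c1>>C[C@H:4]1[CH2:7][S:2][O:1][C@H:8]1c1cccc(C#N)c1`. As drawn, from left to right, this step is a 1,3-dipolar cycloaddition of a sulfine (a thiocarbonyl oxide) to an alkene. Partner A is `[CH2:7]=[S+:2][O-:1]`, which bears O1, S2 and C7, and partner B is `C/[CH:4]=[CH:8]\c1cccc(C#N)c1`, which bears C4 and C8.

I read partner A now. C7 is a methylene end, doubly bonded to S2. S2 is bonded to O1. S2 carries the formal positive charge and O1 the formal negative one. Now partner B. C4 bears a methyl group. C8 bears the aryl ring, and a cyano group stands meta on that ring. The methyl group and the ring stand cis across the double bond between C4 and C8.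

Then the product. It is a five-membered ring of C4, C7, S2, O1 and C8. Two bonds form: C7-C4 and O1-C8. C7-S2 drops to a single bond. C4-C8 drops to a single bond. That much I can read off the drawing, and I commit to it.

Next comes the forecaster's line of thought. The forecaster reasoned that the styrene would donate most strongly from C4. It reasoned that conjugation with the aryl ring would shift the occupied alkene orbital toward that carbon. The forecaster expected the strongest pairing to be C4 with C7. C7-C4 should therefore run ahead of O1-C8. The O1-C8 distance should be noticeably longer than the C7-C4 distance. The forecaster judged that the alkene was not strongly activated. It expected that to show in the barrier. Bond formation should be moderately advanced at the saddle point. The forecaster expected a central transition state.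

Now the calculation. I go to the carbon-carbon contact. The optimised structure has a C7-C4 distance of 2.12 Å at the transition state. The forecast of 2.15 Å for C7-C4 is 0.03 Å longer than the calculated value and counts as a hit. I move to the oxygen end of the ring. Here I find an O1-C8 distance of 2.44 Å. The forecast of 2.45 Å for O1-C8 is 0.01 Å longer than the calculated value and counts as a hit. I need a scale for these contacts. The finished bonds stand at a C7-C4 distance of 1.54 Å at the product end of the path and an O1-C8 distance of 1.42 Å.

How far have the bonds come? I fix the measure. The bond orders are of Wiberg's kind, in the IAO basis and the charges are IAO charges, at B3LYP-D3(BJ)/def2-SVP. The forming bonds show a C7-C4 bond order of 0.44 at the transition state and an O1-C8 bond order of 0.21. C7-C4 has covered 44% of the way to its product bond order, and O1-C8 has covered 21% of the way to its product bond order. On average the two forming bonds stand at 32% of their change in bond order. The blind forecast that the transition state would be central does not hold: the saddle point is early.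

I stay with the sequence. Along the path C7-C4 changes before O1-C8. I check the motion across the saddle point, which has a single imaginary frequency of 389i cm-1. Of the stretching of the two forming bonds in the imaginary mode, C7-C4 makes up 83%. The path has a single stage.

I turn to the bonds already present in the partners. I read a C7-S2 bond order of 1.32 at the transition state, a C4-C8 bond order of 1.45 and an S2-O1 bond order of 1.19. Charge moves as well. Partner A has taken up 0.09 e of charge at the transition state, and partner B has given up 0.09 e of charge at the transition state.

Energies come last. What follows is electronic energy at ωB97M-V/def2-TZVP on geometries from B3LYP-D3(BJ)/def2-SVP in the gas phase wherever nothing else is named, with each barrier counted from the complex of the two partners. I bend each partner on its own. Partner A takes 13.5 kcal/mol of electronic energy to distort partner A into its transition-state shape at B3LYP-D3(BJ)/def2-SVP in the gas phase. Partner B takes 8.4 kcal/mol of electronic energy to distort partner B into its transition-state shape at B3LYP-D3(BJ)/def2-SVP in the gas phase. I bring the two bent partners into contact. That contact brings an electronic interaction energy of -14.0 kcal/mol between the two distorted partners at the transition state at B3LYP-D3(BJ)/def2-SVP in the gas phase. The 13.5 kcal/mol of electronic energy to distort partner A, the 8.4 kcal/mol of electronic energy to distort partner B and the electronic interaction energy of -14.0 kcal/mol between them add up to the barrier of 7.9 kcal/mol in electronic energy above the separated molecules at B3LYP-D3(BJ)/def2-SVP in the gas phase.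

Now I look at both ends of the path. The step as a whole has a reaction energy in electronic energy between the minima at the two ends of the path at ωB97M-V/def2-TZVP//B3LYP-D3(BJ)/def2-SVP in the gas phase that comes to -30.2 kcal/mol. One height remains. The complex faces a barrier in electronic energy above the complex of the two partners at ωB97M-V/def2-TZVP//B3LYP-D3(BJ)/def2-SVP in the gas phase that comes to 25.7 kcal/mol. The blind forecast of 18.0 kcal/mol for the barrier in electronic energy above the complex of the two partners at ωB97M-V/def2-TZVP//B3LYP-D3(BJ)/def2-SVP in the gas phase lies 7.7 kcal/mol under the calculated value.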